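Read from the drawing of `CS[C:10]1=[CH:8][C@@H:3]2[CH:4]=[C:9](c3ccccc3)[C@H:11]1[C:6](=O)[O:5]2>>O=[C:6]=[O:5].CS[c:10]1[cH:11][c:9](-c2ccccc2)[cH:4][cH:3][cH:8]1`, C11, an end of one breaking bond, carries one hydrogen and lies between C9, which bears a phenyl group, and C10, which bears a methylthio group through its sulfur. C3, an end of the other breaking bond, also carries one hydrogen, and its carbon neighbours C4 and C8 carry one hydrogen each. As drawn, from left to right, this step is a retro-Diels-Alder loss of carbon dioxide from the bicyclic adduct of a 2-pyrone and an alkyne. The reactant `CS[C:10]1=[CH:8][C@@H:3]2[CH:4]=[C:9](c3ccccc3)[C@H:11]1[C:6](=O)[O:5]2` is a bridged cyclic ester. C3 and C11 are its two bridgeheads, and three bridges of two atoms each join them: C4 and C9, C8 and C10, and O5 and C6. The first two of these bridges each hold a carbon-carbon double bond. The third is the ester link, in which C6 bears the carbonyl oxygen and is bonded to O5. The product side consists of two separate molecules. One is carbon dioxide, `O=[C:6]=[O:5]`, made up of C6, O5 and the carbonyl oxygen. The other is `CS[c:10]1[cH:8][cH:3][cH:4][c:9](-c2ccccc2)[cH:11]1`, a benzene ring with a methylthio group and a phenyl group in a meta relationship. Two bonds break, C11-C6 and C3-O5, and no bond forms between atoms that are apart in the reactant. O5-C6 rises to a double bond in carbon dioxide. C11-C9, C11-C10, C4-C3 and C3-C8, drawn single in the reactant, gain double-bond character as bonds of the benzene ring. C9-C4 and C10-C8, drawn double in the reactant, are bonds of that ring as well. Reaction energies are differences between the separate, relaxed molecules of the two sides; the two levels differ in how the energy is computed, not in the structures: the geometries are those of B3LYP-D3(BJ)/def2-SVP; all energies are electronic energies in the gas phase. For this step the calculation gives a reaction energy of -42.9 kcal/mol at B3LYP-D3(BJ)/def2-SVP and of -40.0 kcal/mol at ωB97M-V/def2-TZVP; that is a shift of +2.9 kcal/mol. Over 367 counted steps of this class, the same change of level shifts the reaction energy by +3.6 kcal/mol in the median, by +3.0 kcal/mol to +4.4 kcal/mol in eight of ten; this step, one of those counted, lies under that span. On a further step of the class, the estimate of the reaction energy at ωB97M-V/def2-TZVP is the value at B3LYP-D3(BJ)/def2-SVP plus 3.6 kcal/mol, allowing 0.8 kcal/mol, as far as that span reaches from the median; the margin is on the shift between the two levels alone, not on how accurate either level is. Worked on this step, -42.9 kcal/mol plus 3.6 kcal/mol makes -39.3 kcal/mol, where ωB97M-V/def2-TZVP gives -40.0 kcal/mol; the two values lie 0.7 kcal/mol apart, inside the margin; a step beyond the span's end nearer the median can still lie inside the margin, which is the span's longer side.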